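`CO[C@@H:5]1[C:8](=O)[CH:7]=[C:3]1O[Si](C)(C)C>>CO/[CH:5]=[C:3](/O[Si](C)(C)C)[CH:7]=[C:8]=O`

`CCC[C:3]1=[CH:7][C:8](=O)[C@H:5]1OC>>CCC/[C:3]([CH:7]=[C:8]=O)=[CH:5]/OC`

Read from left to right, both reactions drawn here are of one class: each is an electrocyclic ring opening of a cyclobutenone to a vinylketene.

The trimethylsiloxy member and the propyl member share the same ring skeleton and open it at the same place. Each reactant is a four-membered carbocycle holding a ketone and a ring alkene. Around the ring the atoms run C5, C8, C7, C3 and back to C5: C8 carries the carbonyl oxygen, C7 carries a hydrogen and is double-bonded to C3, and C5 is a stereocentre bearing a methoxy group and a hydrogen. In both members C8-C5 breaks, and no bond forms between atoms that were previously unbonded. As drawn, C8-C7 rises to a double bond, C3-C5 rises to a double bond, and C7-C3 drops to a single bond. One group is changed, and it stands on C3: a trimethylsiloxy group, attached through its oxygen, in the trimethylsiloxy member, and a propyl group, attached through its end carbon, in the propyl member. C3 is neither end of the breaking bond; it is directly bonded to C5, which is one end, and both of its ring bonds change order as drawn. Each product is an open chain, with the ketene unit at C8 and C7 on one end and the methoxy-bearing C5 on the other, and the changed group remains on C3 within the chain.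

At 1.0 kcal/mol or less a gap counts as too close to call; electronic energy and the level B3LYP-D3(BJ)/def2-SVP hold for every barrier here; the geometries come from the gas phase for both media; both members' barriers are counted from the reactant at its lowest located minimum. The trimethylsiloxy member comes to a barrier of 35.2 kcal/mol in the gas phase, the propyl member to one of 36.4 kcal/mol; between the two lies a gap of 1.2 kcal/mol, the trimethylsiloxy member being the lower. In a conductor-like polarizable continuum model of toluene one finds a barrier of 35.3 kcal/mol for the trimethylsiloxy member and of 36.5 kcal/mol for the propyl member; between the two lies a gap of 1.2 kcal/mol, the trimethylsiloxy member being the lower. Set against the gas phase, the conductor-like model of toluene moves the trimethylsiloxy member's barrier by +0.1 kcal/mol and the propyl member's by +0.1 kcal/mol: taken as the propyl member's barrier less the trimethylsiloxy member's, the gap is +1.2 kcal/mol before the change and after, no move to the tenth. With 350 pairs of 307 reactions of this class counted, the median size of a barrier's move is 0.8 kcal/mol, that of a gap's move 0.2 kcal/mol; 0.4 kcal/mol or less holds for eight of ten gaps; where the gap is called in the gas phase, in 237 pairs, the order holds in the conductor-like model of toluene in 224, turns in none and is too close to call in 13; the count holds this pair too. With a further pair of the class in view, the estimate of the gap in the conductor-like model of toluene is the gap in the gas phase, to within 0.4 kcal/mol in eight cases of ten; a barrier by itself moves by 0.8 kcal/mol in the median, at least twice as far as a gap (0.2 kcal/mol); how true the continuum model is lies outside these numbers. Here the gap moves by 0.0 kcal/mol and so lies within the 0.4 kcal/mol that eight of ten keep; the trimethylsiloxy member has the lower barrier in the gas phase and in the conductor-like model of toluene alike: the order holds.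

How often such an estimate holds was counted on some computed cases of the class; for further cases it may hold less often.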